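Note for later: the forecaster had the structures, the bonds that change, the level, the medium and what was asked. It had no number from the calculation. These notes start from the same drawing: `c1ccc([C:2]([CH:1]=[C:5]=[O:6])=[O:7])cc1.c1csc([CH:10]=[O:3])c1>>c1ccc([C:2]2=[CH:1][C:5](=[O:6])[O:3][C@H:10](c3cccs3)[O:7]2)cc1`. The step drawn here, read from left to right, is a [4+2] cycloaddition of an alpha-oxoketene with a carbonyl compound to a 1,3-dioxin-4-one. Partner A is `[O:6]=[C:5]=[CH:1][C:2](=[O:7])c1ccccc1`, which bears C1, C2, C5, O6 and O7, and partner B is `[O:3]=[CH:10]c1cccs1`, which bears O3 and C10.

Reading partner A along its chain: the phenyl ring is attached to C2, C2 carries the ketone oxygen O7, and C1 links C2 to the ketene carbon C5, which bears O6. Partner B is a thiophene ring with an aldehyde group, C10 bonded to O3. The drawing asks for two new bonds: O7-C10 forms, and C5-O3 forms. The product is drawn with a six-membered ring holding two ring oxygens. In that product C2-C1 rises to a double bond, while O7-C2, C1-C5 and C10-O3 each drop to a single bond.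

Now the forecast. The forecaster reasoned that C5 should be strongly electrophilic and that O3 should be the nucleophilic end of its partner. It expected C5-O3 to lead and to be short at the transition state. The forecaster reasoned that O7-C10 should stay long, because O7 should be a rather weak nucleophile and the thiophene ring should make C10 a little less electrophilic. For the energy, the forecaster thought that an alpha-oxoketene should react readily with a carbonyl partner. It also reasoned that the thiophene ring should nudge the barrier up compared with an aliphatic aldehyde. From these two thoughts the forecaster guessed a figure for the barrier. The forecaster judged the transition state central overall, because one bond should be nearly made and the other only incipient.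

Now the calculation, one item at a time, with the geometry to begin with. The optimised structure has an O7-C10 distance of 2.32 Å at the transition state. The forecast of 2.45 Å for O7-C10 was 0.13 Å too long, which counts as a hit. Turning to the ketene carbon and the aldehyde oxygen, the same structure has a C5-O3 distance of 2.01 Å. The forecast of 1.75 Å for C5-O3 was 0.26 Å too short. For scale, the finished ring carries an O7-C10 distance of 1.43 Å at the product end of the path and a C5-O3 distance of 1.39 Å.

The motion across the saddle point belongs to a mode with a single imaginary frequency of 101i cm-1. O7-C10 makes up 24% of the stretching of the two forming bonds in the imaginary mode, and C5-O3 makes up 76% of the stretching of the two forming bonds in the imaginary mode.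

Next question: how high is the climb? Height needs a convention: energies are given in electronic energy at B3LYP-D3(BJ)/def2-TZVP//B3LYP-D3(BJ)/def2-SVP in the gas phase, unless something else is named, and a barrier is counted from the separated molecules. Reshaping the molecules comes at a price. Partner A pays 13.7 kcal/mol of electronic energy to distort partner A into its transition-state shape at B3LYP-D3(BJ)/def2-SVP in the gas phase. Partner B's bill is 2.0 kcal/mol of electronic energy to distort partner B into its transition-state shape at B3LYP-D3(BJ)/def2-SVP in the gas phase. The opposing term is an electronic interaction energy of -16.3 kcal/mol between the two distorted partners at the transition state at B3LYP-D3(BJ)/def2-SVP in the gas phase. The climb itself comes out as a 3.3 kcal/mol barrier in electronic energy above the separated molecules at B3LYP-D3(BJ)/def2-TZVP//B3LYP-D3(BJ)/def2-SVP in the gas phase. The blind forecast of 11.0 kcal/mol for the barrier in electronic energy above the separated molecules at B3LYP-D3(BJ)/def2-TZVP//B3LYP-D3(BJ)/def2-SVP in the gas phase was 7.7 kcal/mol too high. Across the whole step the calculation has a reaction energy of -20.1 kcal/mol in electronic energy between the separate, relaxed molecules of the two sides at B3LYP-D3(BJ)/def2-TZVP//B3LYP-D3(BJ)/def2-SVP in the gas phase.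

That leaves the electrons and the look of the saddle point. What the terms mean here: the bond orders are of Wiberg's kind, in the IAO basis and the charges are IAO charges, at B3LYP-D3(BJ)/def2-SVP. On charge flow between the molecules, partner A has taken up 0.12 e of charge at the transition state, and partner B has given up 0.12 e of charge at the transition state. Along the chain of partner A, the structure has C2-C1 with a bond order of 1.17 at the transition state, O7-C2 with a bond order of 1.64 and C1-C5 with a bond order of 1.48. The ketene carbon keeps its oxygen with O6-C5 with a bond order of 2.02. The aldehyde group of partner B shows C10-O3 with a bond order of 1.64.

Last come the two ring-closing contacts. Their bond orders are O7-C10 with a bond order of 0.10 and C5-O3 with a bond order of 0.25. O7-C10 stands at 11% of its change in bond order, and C5-O3 stands at 26% of its change in bond order. The calculation also assigns a synchronicity of 0.59 at the transition state. On average the two forming bonds stand at 18% of their change in bond order at the transition state. The blind forecast that the transition state would be central does not hold: this is an early transition state. This step's reaction energy is better taken from ωB97M-V/def2-TZVP, which on the same geometries gives -26.9 kcal/mol.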